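`C[CH:9]=[CH2:4].C=C(C)/[C:5](=[N:6]/[H])[O:8]C`

On the alkene side, C9 carries a methyl group and C4 is the bare methylene end of the double bond. On the other partner, C5 carries three groups: the nitrogen N6 joined by a double bond, the methoxy oxygen O8 and an isopropenyl group. N6 in turn carries the single hydrogen H6. The step as drawn is `C[CH:9]=[CH2:4].C=C(C)/[C:5](=[N:6]/[H])[O:8]C>>C=C(C)[C:5]#[N:6].C[O:8][CH:9](C)[CH3:4]`. Two bonds form, C4-H6 and C9-O8, and two break, H6-N6 and O8-C5. C5-N6 rises from the double bond of the imidate to the triple bond of the nitrile, and C9-C4 drops to a single bond. H6 thus moves from N6 to C4, while O8 moves from C5 to C9 and takes its methyl group along. The isopropenyl group stays on C5, and the methyl group stays on C9. C4 ends as a methyl group, and C9 ends as the carbon that bears the methoxy group. The atoms H6, N6, C5, O8, C9 and C4 form a ring of six atoms at the transition state.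

The forecaster thought of the step as one group transfer across the double bond. From these structures one would expect two demands at once: a carbon-oxygen sigma bond would have to break, and a poor electrophile, the nitrogen-bound hydrogen, would have to attack the alkene pi bond. The forecaster reasoned that these demands would set the height of the barrier. The forecaster pictured H6 as the mobile partner. Protonation at C4 should build positive character at the methyl-bearing C9, and the departing oxygen should then capture that centre. The forecaster concluded that C4-H6 would change before C9-O8. At the transition state C9-O8 should still be long, and O8-C5 should be only partly broken. The forecaster inferred that the oxygen migration would lag, and that the transition state would be central. It expected one transition state with no intermediate, in a single continuous stage.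

The path can now be followed from the reactant end. What follows is electronic energy at B3LYP-D3(BJ)/def2-SVP in the gas phase wherever nothing else is named, with each barrier counted from the complex of the two partners. The bond orders are of Wiberg's kind, in the IAO basis and the charges are IAO charges. Near the start of the stretch, the things to look at are the contacts C4-H6 and C9-O8, next to the two bonds H6-N6 and O8-C5 that must go. 1% into the stretch of the path in which the bonds change, the electronic energy at B3LYP-D3(BJ)/def2-SVP in the gas phase stands at 21.9 kcal/mol above the complex of the two partners; C4-H6 is 2.05 Å long (bond order 0.03), C9-O8 is 2.24 Å long (0.05), H6-N6 is 1.02 Å long (0.88), O8-C5 is 1.40 Å long (0.96).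

How high does the path reach? The saddle point presents a 63.9 kcal/mol barrier in electronic energy above the complex of the two partners at B3LYP-D3(BJ)/def2-SVP in the gas phase. Beside it stands a 69.1 kcal/mol barrier in electronic energy above the complex of the two partners at ωB97M-V/def2-TZVP//B3LYP-D3(BJ)/def2-SVP in the gas phase. On the height of the climb, the blind forecast of 50.0 kcal/mol for the barrier in electronic energy above the complex of the two partners at B3LYP-D3(BJ)/def2-SVP in the gas phase was 13.9 kcal/mol too low.

Where on the path does this summit lie? The transition state comes at 40% of the stretch of the path in which the bonds change. The blind forecast that the transition state would be central holds: judged by how far the bond changes have come, the transition state is central.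

The next question takes the four bonds one by one: at what point of the stretch does each reach the middle of its change? For the hydrogen in transit, H6-N6 is half changed at 37% of the stretch of the path in which the bonds change, and C4-H6 is half changed at 39% of that stretch. At the oxygen, O8-C5 is half changed at 44% of that stretch, and C9-O8 is half changed at 43% of that stretch. Along the path C9-O8 and O8-C5 change together. For the sequence at the two new bonds, the blind forecast that C4-H6 would change before C9-O8 along the path stays open: the calculation does not settle it. The forecast that the path would run in one stage holds: along the path the bonds change in one stage.

Past the summit, the same four bonds deserve a second look, along with the energy of the system there. 76% into the stretch of the path in which the bonds change, the electronic energy at B3LYP-D3(BJ)/def2-SVP in the gas phase stands at 34.6 kcal/mol above the complex of the two partners; C4-H6 is 1.09 Å long (bond order 0.87), C9-O8 is 1.64 Å long (0.82), H6-N6 is 1.82 Å long (0.06), O8-C5 is 1.94 Å long (0.20). The point at 76% of that stretch is not the path's end: its energy stands 40.5 kcal/mol above the minimum at the product end of the path. The calculation gives a reaction energy of -5.9 kcal/mol in electronic energy between the minima at the two ends of the path at B3LYP-D3(BJ)/def2-SVP in the gas phase.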